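The forecaster thought at once of a four-electron ring closure of a diene. The reactant `C/[CH:2]=[C:7](C)\[C:9](N)=[C:3](/N)O` is an open chain in which C2 is double-bonded to C7, C7 is single-bonded to C9, and C9 is double-bonded to C3. The product `C[CH:2]1[C:3](N)(O)[C:9](N)=[C:7]1C` is a four-membered ring made of these same four carbons. Between the two drawn structures, C3-C2 forms, C3-C9 drops to a single bond, C9-C7 rises to a double bond, and C7-C2 drops to a single bond. C3 bears an amino group and a hydroxyl group on both sides, C9 bears the second amino group, and C2 and C7 bear one methyl group each.

The forecaster reasoned that such a closure would exchange a delocalised open diene for a small ring, so the product should lie above the reactant. It reasoned further that C3 would give up its conjugation with the amino and hydroxyl groups on becoming a saturated carbon, and that this loss should raise the product further. From this the forecaster concluded that the transition state would be late and that the forming bond should be rather short there. For the barrier the forecaster expected a high value. It thought that the heteroatom groups on C3 might ease the rotation of the chain ends and polarise the new bond toward C2, so that the barrier should stay close to that of an unsubstituted diene.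

Now the saddle point, where the four reacting atoms form a ring. A convention comes with what follows: by bond order is meant the Wiberg bond order in the IAO basis, by charge the IAO charge, at B3LYP-D3(BJ)/def2-SVP on the data set's geometries. The calculation gives C3-C2 measuring 2.27 Å at the transition state, with a bond order of 0.42 for C3-C2. On the share of its change: C3-C2 has made 42% of its change in bond order. Around the rest of the ring the calculation gives a bond order of 1.17 for C3-C9, a bond order of 1.48 for C9-C7 and a bond order of 1.30 for C7-C2. The two carbons of the new bond carry a charge of 0.30 e on C3 and a charge of -0.21 e on C2.

The heights remain to be asked about, and here energies are given in electronic energy at B3LYP-D3/TZVP in the gas phase, unless something else is named, and a barrier is counted from the reactant as the data set optimised it on its own. Bond orders and charges are ours, at B3LYP-D3(BJ)/def2-SVP on the geometries of the RGD1 data set; the energies are that set's own, at B3LYP-D3/TZVP; the set assigned the saddle point to this reaction with a trained classifier, and it reports no path followed from it at a DFT level. For the closure the calculation gives a barrier in electronic energy at B3LYP-D3/TZVP in the gas phase (above the reactant as the data set optimised it on its own) that comes to 40.5 kcal/mol. The two sides are separated by a 10.0 kcal/mol reaction energy in electronic energy at B3LYP-D3/TZVP in the gas phase (between the molecules of the two sides, each as the data set optimised it on its own). For the opening of the ring, the reverse reaction, the calculation gives a reverse barrier in electronic energy at B3LYP-D3/TZVP in the gas phase (above the product as the data set optimised it on its own) that comes to 30.5 kcal/mol.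

The verdicts are taken item by item. On the length of the new bond: the blind forecast of 2.12 Å for C3-C2 at the transition state came out 0.15 Å too short, which counts as a hit. On the position of the saddle point: the blind forecast that the transition state would be late does not hold: the transition state is central. On the height: the blind forecast of 38.0 kcal/mol for the barrier in electronic energy at B3LYP-D3/TZVP in the gas phase (above the reactant as the data set optimised it on its own) came out 2.5 kcal/mol too low.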